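Read the groups off the drawing ahead of anything else: `CCc1ccc([C:10]2=[CH:8][C:1](=[O:7])[C:5](=[O:9])[N:6]2C)cc1>>CCc1ccc(/[C:10]([CH:8]=[C:1]=[O:7])=[N:6]\C)cc1.[C-:5]#[O+:9]`. As drawn, from left to right, this step is a loss of carbon monoxide from a pyrrole-2,3-dione to an imidoylketene.

The ring of the starting material has five atoms: N6, C5, C1, C8 and C10. N6 carries a methyl group. C10 is the ring carbon next to N6 on its other side, and it carries a phenyl ring with an ethyl group at the position opposite C10. C8 carries one hydrogen and is joined to C10 by the one carbon-carbon double bond of the ring. C1 carries O7 and C5 carries O9, so two carbonyl groups stand side by side in the ring. C5 has N6 as a neighbour, which gives it the bonding of an amide carbonyl. C1 has C8 as its neighbour on the other side. The carbonyl carbon C5 is therefore the ring atom placed between the nitrogen and the second carbonyl carbon.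

Now the bonds. Taking C5 out of the ring means cutting both of its ring bonds: N6-C5 breaks, and C5-C1 breaks. Those are the two bonds that break, and the drawing shows no new bond between atoms that were apart. C5 leaves with O9 as carbon monoxide, and C5-O9 rises to a triple bond. One molecule goes in and two come out.

What stays behind is an open chain that runs N6, C10, C8, C1, O7. N6-C10 rises to a double bond, which gives an imine with the methyl group still on N6. C8-C10 drops to a single bond. C1-C8 rises to a double bond, and C1 now stands between C8 and O7 as the central carbon of the ketene end. The ethyl-bearing phenyl ring stays on C10, now the imine carbon, and the hydrogen stays on C8, the carbon that links the imine carbon to the ketene end. The groups on the chain are thus the same ones that the ring carried, and only C5 and O9 have gone.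

At B3LYP-D3(BJ)/def2-SVP in the gas phase: electronic energies, counted from the minimum at the reactant end of the path; a bond's progress is the share made of its change in Wiberg bond order between the path's two ends. The step has a barrier of 45.7 kcal/mol and a reaction energy of +38.6 kcal/mol. The saddle point in numbers: N6-C5 2.08 Å (bond order 0.33) and C5-C1 2.31 Å (bond order 0.22). The 128 steps of its class, computed alike, have a median of 74% for how far the two breaking bonds have come at the saddle point, and eight of ten lie between 72% and 77%; here it is 73% on the mean: this step lies at the lower edge of that span, within a point of its end. Up to a reaction energy of +37.8 kcal/mol, their median, these steps make up the less uphill half, with saddle points at a median of 73%; the other half at 75%: in this class the bonds have come less far at the saddle points of the less uphill steps; this step is of the more uphill half. Its class beside two others computed alike, in the order of their median reaction energies; each gives that median and the median of how far the bonds have come at the saddle points: a Diels-Alder reaction, 3,859 steps: -34.9 kcal/mol, 35%; a hetero-Diels-Alder reaction of a diene with a heterodienophile, 616 steps: -15.4 kcal/mol, 43%; this step's class, 128 steps: +37.8 kcal/mol, 74%. Within 3 points of the median of this step's class: there lie eight of ten or more of its steps, and so much a next step of the class has to allow for; less far the less uphill that next step is. With the geometries unchanged, a better level, ωB97M-V/def2-TZVP, gives this step a reaction energy of +29.5 kcal/mol. At ωB97M-V/def2-TZVP the median reaction energy for this step's class would be about +29 kcal/mol in place of +37.8 kcal/mol.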